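Picture what the forecaster had in front of it: two drawn molecules, the list of bonds that change, and the question. It had no geometry, no energy and no bond order. You are in the same position for the next few minutes, so look at the drawing with me: `[CH2:4]=[N+:6]=[N-:1].CC(=O)N[C:8](C)=[CH2:9]>>CC(=O)N[C@@:8]1(C)[CH2:4][N:6]=[N:1][CH2:9]1`.

To fix the names, partner A is `[CH2:4]=[N+:6]=[N-:1]`, which bears N1, C4 and N6, and partner B is `[CH2:9]=[C:8](C)NC(C)=O`, which bears C8 and C9. What has to happen? C4-C8 forms and N1-C9 forms, and the product `CC(=O)N[C:8]1(C)[CH2:4][N:6]=[N:1][CH2:9]1` carries a ring of five atoms. C8 bears a methyl group and the acetamido nitrogen, while C9 is a plain methylene end.

How did the forecaster get from there to a barrier? The forecaster reasoned that the acetamido nitrogen pushes lone-pair density into the alkene. It thought that this should make C9 the nucleophilic end and leave C8 poorer in electrons. The forecaster pictured C4 as the nucleophilic end of partner A and N1 as its electrophilic end, so the given pairing should be the polarity-matched one. The forecaster argued that the amide carbonyl would take back part of that donation. It also expected bond formation at C8 to be costly, since that carbon would carry two substituents. The forecaster judged that this cost should roughly offset the electronic match, and that a barrier typical of this dipole with a simple alkene would remain.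

And the geometry? The forecaster expected the bond to the substituted C8 to be the longer of the two. It expected the bond at the open methylene end to be the tighter one. On the position of the saddle point, the forecaster concluded that it should lie roughly midway between the two ends of the path.

Now to the calculation, geometry first. In the optimised saddle point the reacting atoms form a ring of five atoms, and the path runs in one stage. The vibration that carries the system over the top appears as a single imaginary frequency of 466i cm-1. How long is the carbon-carbon contact there? The structure has C4-C8 measuring 2.22 Å at the transition state. On this distance, the forecast of 2.38 Å for C4-C8 is 0.16 Å longer than the calculated value. For scale, the finished ring shows C4-C8 measuring 1.55 Å at the product end of the path. Next look at the nitrogen end, where you find N1-C9 measuring 2.27 Å at the transition state. The forecast of 2.22 Å for N1-C9 is 0.05 Å shorter than the calculated value and counts as a hit. The same bond ends as N1-C9 measuring 1.48 Å at the product end of the path.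

Lengths tell you where the atoms stand; how far has the bonding itself come? One convention before you read on: bond orders are Wiberg bond orders in the IAO basis and charges are IAO charges, at B3LYP-D3(BJ)/def2-SVP. Bond by bond, C4-C8 stands at 37% of its change in bond order at the transition state, and N1-C9 stands at 32% of its change in bond order. Over the pair, the two forming bonds have made 35% of their change in bond order on average. The calculation also assigns a synchronicity of 0.93 at the transition state. As to where the saddle point sits on the path, the blind forecast that the transition state would be central does not hold: the transition state is early.

That leaves the energies, and you need to know how they are counted: unless something else is named, an energy here is an electronic energy at ωB97M-V/def2-TZVP on geometries from B3LYP-D3(BJ)/def2-SVP in the gas phase, and a barrier is counted from the complex of the two partners. What does it cost to bring the two molecules into the shape of the saddle point? Split into its parts, the 19.9 kcal/mol of electronic energy to distort partner A, the 11.7 kcal/mol of electronic energy to distort partner B and the electronic interaction energy of -16.5 kcal/mol between them add up to the barrier of 15.1 kcal/mol in electronic energy above the separated molecules at B3LYP-D3(BJ)/def2-SVP in the gas phase. Across the whole path you get a -31.2 kcal/mol reaction energy in electronic energy between the minima at the two ends of the path at ωB97M-V/def2-TZVP//B3LYP-D3(BJ)/def2-SVP in the gas phase. How high is the climb itself? The computed profile shows a barrier of 22.8 kcal/mol in electronic energy above the complex of the two partners at ωB97M-V/def2-TZVP//B3LYP-D3(BJ)/def2-SVP in the gas phase. Against that figure, the blind forecast of 22.0 kcal/mol for the barrier in electronic energy above the complex of the two partners at ωB97M-V/def2-TZVP//B3LYP-D3(BJ)/def2-SVP in the gas phase lies 0.8 kcal/mol under the calculated value and counts as a hit.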